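Which bonds between the labelled atoms have to break, and which have to change, when this reaction runs from left to right: `CC(C)(C)OC(=O)[C@@:3]1(C)[CH2:7][C:8](=O)[O:2]1>>CC(C)(C)OC(=O)[C:3](C)=[O:2].O=[C:8]=[CH2:7]`?

As drawn, from left to right, this step is a [2+2] cycloreversion of a beta-lactone to a ketene and a carbonyl compound.

Two bonds have to break, C7-C3 and O2-C8, and both belong to the ring of the reactant. No bond has to form between atoms that are apart in the reactant. The other two ring bonds stay and change their order: C7-C8 rises to a double bond, and C3-O2 rises to a double bond.

Now look at what sits on these atoms in the reactant, `CC(C)(C)OC(=O)[C@@:3]1(C)[CH2:7][C:8](=O)[O:2]1`. It is one molecule with a four-membered ring, and the ring runs from C3 to C7, on to C8, on to O2 and back to C3. O2 is the ring oxygen, held by single bonds to C3 and C8. C8 is the carbonyl carbon of the lactone and bears a second oxygen, outside the ring, through a double bond. C7 is a methylene group between C3 and C8. C3 is a stereocentre with four different neighbours: O2, C7, a methyl group and the carbonyl carbon of a tert-butyl ester group. The methyl group and the ester group stay on C3, and none of their bonds stands among the bonds that change.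

The one ring gives two molecules. In the ketene `[CH2:7]=[C:8]=O`, C8 now bears two double bonds, one to the methylene carbon C7 and one to its outer oxygen. In `C[C:3](=[O:2])C(=O)OC(C)(C)C`, C3 is now a ketone carbon with O2 as its carbonyl oxygen, and it is a stereocentre no longer.

Both barriers count from the reactant at its lowest located minimum, at B3LYP-D3(BJ)/def2-SVP, with geometries and harmonic frequencies of that level, as an ideal gas at 298.15 K and 1 atm; in this class one molecule passes through the saddle point.

The Gibbs free energy of activation is the electronic barrier plus the changes in zero-point energy and thermal enthalpy, plus the entropy term, which is minus the temperature times the change in entropy.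

In electronic energy 53.1 kcal/mol, in free energy 50.0 kcal/mol: this reaction's correction comes to -3.1 kcal/mol.

By itself the entropy term is -0.6 kcal/mol: on one molecule's way to the saddle point, translation and nearly all rotation stay as they were.

166 reactions of the class are counted: their median correction is -3.4 kcal/mol, and four of five run from -4.2 kcal/mol to -2.7 kcal/mol; here it lies inside that range.

A margin of 0.8 kcal/mol around the electronic barrier less 3.4 kcal/mol took in at least four in five of these reactions: keep it for a further reaction.

Here: 49.7 kcal/mol with the median correction, 50.0 kcal/mol by the calculation: 0.3 kcal/mol apart, inside the margin.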